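`CCS/[CH:3]=[CH:1]/[CH:9]=[CH2:4].C[C:2]#[C:7]C#N>>CCS[C@H:3]1[CH:1]=[CH:9][CH2:4][C:7](C#N)=[C:2]1C`

`CC(=O)O/[CH:3]=[CH:1]/[CH:9]=[CH2:4].C[C:2]#[C:7]C#N>>CC(=O)O[C@@H:3]1[CH:1]=[CH:9][CH2:4][C:7](C#N)=[C:2]1C`

The two reactions drawn here belong to one class: read from left to right, each is a Diels-Alder reaction with an alkyne as the dienophile.

One change between the two structures: the group on C3. The ethylthio member has an ethyl group bound through sulfur there, and the acetoxy member has an acetyl group bound through oxygen. Everything else in the drawing is the same for both. Each diene is a chain of four carbons running C3, C1, C9, C4, with C1-C3 and C4-C9 drawn double and C9-C1 drawn single; C4 is the methylene end. The alkyne partner has C2 and C7 joined by a triple bond, with a methyl group on C2 and a cyano group on C7. Two bonds form, C4-C7 and C3-C2, and no bond breaks outright. C1-C3 drops to a single bond. C4-C9 drops to a single bond. C9-C1 rises to a double bond. C7-C2 is drawn double in the product. The changed group sits directly on C3, an atom that gains a bond. Each product is a six-membered carbon ring through C3, C1, C9, C4, C7 and C2. In it, C3 carries one hydrogen and the ethylthio or acetoxy group, and C4 is a ring methylene.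

For either member a barrier is the height above the separated molecules; each structure is optimised at B3LYP-D3(BJ)/def2-SVP, and the harmonic frequencies are computed on it at the same level; a gap is called only where it is larger than 1.0 kcal/mol; the level and the medium stay the same throughout: B3LYP-D3(BJ)/def2-SVP, in the gas phase; to get the zero-point-corrected energy, the harmonic vibrations' zero-point energy is added to the electronic energy.

In electronic energy one finds a barrier of 17.5 kcal/mol for the ethylthio member and of 15.9 kcal/mol for the acetoxy member; the gap is 1.6 kcal/mol, and the lower barrier is the acetoxy member's.

In the zero-point-corrected energy the calculation gives 18.8 kcal/mol for the ethylthio member and 17.4 kcal/mol for the acetoxy member: the two lie 1.4 kcal/mol apart, and the acetoxy member has the lower barrier.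

The barriers move by +1.3 kcal/mol for the ethylthio member and by +1.5 kcal/mol for the acetoxy member between electronic energy and the zero-point-corrected energy; taken as the acetoxy member's barrier less the ethylthio member's, the gap is -1.6 kcal/mol in electronic energy and -1.4 kcal/mol in the zero-point-corrected energy, a move of 0.2 kcal/mol.

For the 97 pairs counted in this class, which 133 reactions make up, 1.1 kcal/mol is the median size of a barrier's move and 0.1 kcal/mol that of a gap's; eight of ten gaps move by 0.3 kcal/mol or less; where the gap is called in electronic energy, in 62 pairs, the order holds in the zero-point-corrected energy in 61, turns in none and is too close to call in 1; this pair is among those counted.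

If a further pair of this class is in question, the gap in electronic energy stands for the gap in the zero-point-corrected energy, give or take 0.3 kcal/mol in eight cases of ten; against a gap's 0.1 kcal/mol, a barrier's own median move is 1.1 kcal/mol: twice as much or more; the 0.3 kcal/mol comes from the spread of the gaps' moves and says nothing of the error of the harmonic treatment.

Worked on this pair: a move of 0.2 kcal/mol, within the allowance of 0.3 kcal/mol; and the order stands: the lower barrier is the acetoxy member's in electronic energy and in the zero-point-corrected energy.

How often such an estimate holds was counted on some computed cases of the class; for further cases it may hold less often.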